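A: The forming bond and the breaking bond come first in this step: `[Pd+:2]([c:3]1c2c(sc3CCCCCCc32)nc(-c2ncccc2)n1)(<-[P:4](C(C)C)(C(C)C)C(C)C)<-[OH:6][B-:1]1(OCCO1)[c:5]1ccc(cc1)F>>[Pd:2](<-[OH:6][B:1]1OCCO1)([c:3]1nc(nc2sc3CCCCCCc3c21)-c1ncccc1)(<-[P:4](C(C)C)(C(C)C)C(C)C)[c:5]1ccc(F)cc1`

B: The bond Pd2-C5 is completed, and C5-B1 is lost.

A: The step is a transmetalation from boron to palladium.

B: What sits on palladium at the start?

A: Pd2 has a positive charge and holds C3, P4 and the hydroxyl oxygen O6. C3 sits in a pyrimidine ring, fused to a thiophene that carries an eight-membered carbocycle, with a pyridyl group on the carbon between the ring nitrogens. P4 belongs to triisopropylphosphine.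

B: And on boron?

A: B1 has a negative charge and holds O6, the oxygens of a five-membered ring with an ethylene bridge, and C5 of a phenyl ring with fluorine across from C5. The drawing leaves it out, but C5 bridges B1 and Pd2 from the start.

B: Energies and coordinates rest on a neural network potential named OrbMol v2. First, though, the forecast made ahead of those numbers.

A: The forecaster saw the drawing alone and reasoned from it. The forecaster read the start as a zwitterion, with cationic palladium and negative boron held together by the bridging hydroxyl O6, and judged that separation of charge costly in the gas phase. Carrying its electron pair from B1 to Pd2, the fluoroaryl carbon C5 looked set to relieve that cost and supply a strong driving force. With C5 already touching Pd2 opposite the phosphine and the ring through Pd2, O6, B1 and C5 already in place, the forecaster saw little reorganisation ahead and thought the barrier modest. Ring strain, the move of C5 next to C3 and the isopropyl groups, and the slightly lowered nucleophilicity of the ipso carbon under the para fluorine were counted against it. For the end, the forecaster weighed O6 as a weak neutral donor opposite the strongly donating C3 against boron regaining its planar, oxygen-stabilised form and a firm palladium-aryl bond, and called the step clearly downhill. An exothermic step suggested a somewhat early saddle, with Pd2-C5 still longer than its final value.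

B: What did the calculation give for the barrier?

A: Numbers mean gas-phase electronic energy, counted from the starting minimum. The path makes a climb of 9.8 kcal/mol to the saddle point. The path began from a single initial conformer.

B: And the forecast of it?

A: The guess for the barrier, 10.0 kcal/mol, turned out 0.2 kcal/mol too high.

B: Where does the end lie?

A: The end lies 1.1 kcal/mol below the start, leaving a return barrier of 10.9 kcal/mol. For the end minus the start the forecast was -15.0 kcal/mol, 13.9 kcal/mol too low.

B: How are the groups arranged round palladium at the transition state?

A: At the transition state C5 stands opposite P4, and O6 opposite C3. The angle P4-Pd2-C5 is 173° at the saddle and 174° in the second minimum.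

B: What about the forming bond?

A: Pd2-C5 reads 2.14 Å at the saddle, against 2.32 Å in the first minimum and 2.06 Å in the second minimum. For the forming bond at the transition state the forecast stood at 2.23 Å, 0.09 Å too long.

B: And the breaking bond?

A: C5-B1 goes from 1.65 Å in the first minimum to 2.03 Å at the saddle. On the breaking bond at the saddle point the forecaster offered 1.85 Å, which is 0.18 Å too short.

B: What happens at boron?

A: B1-O6 passes from 1.56 Å through 1.45 Å at the transition state to 1.39 Å. At the saddle point the total of the angles between the oxygens at B1 comes to 343°; it is 325° in the first minimum and 360° in the second minimum.

B: And the ring through Pd2, O6, B1 and C5?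

A: The angle Pd2-C5-B1 passes from 82° in the first minimum to 75° at the transition state, and Pd2-O6 moves from 2.15 Å in the first minimum to 2.19 Å in the transition state.

B: What stands behind these numbers?

A: The potential imitates ωB97M-V with def2-TZVPD. The path here runs from the drawn start to the drawn end. No further arrangement of the groups round palladium was computed.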